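The groups on and next to the reacting atoms can be read from the reaction as drawn: `C[c:1]1[cH:3][cH:9]c(=O)o[cH:4]1.c1ccc([C:8]#[CH:6])nc1>>C[C:1]1=[CH:3][C@H:9]2C(=O)O[C@@H:4]1[CH:6]=[C:8]2c1ccccn1`. As drawn, from left to right, this step is a Diels-Alder reaction of a 2-pyrone with an alkyne. The pyrone is a six-membered ring of five carbons and one oxygen, and its four labelled carbons run in the order C9, C3, C1, C4. C9 bears a hydrogen and is bonded to the carbonyl carbon of the ring; C4 bears a hydrogen and is bonded to the ring oxygen. C3 bears a hydrogen, and C1 bears the methyl group, so the methyl group stands on the carbon next to C4. The alkyne is terminal: C6 bears a hydrogen, and C8 bears a pyridine ring, attached through the ring carbon next to the nitrogen. Two bonds form. C9-C8 forms between the pyrone carbon beside the carbonyl group and the alkyne carbon that bears the pyridine ring; C4-C6 forms between the pyrone carbon beside the ring oxygen and the alkyne carbon that bears the hydrogen. Within the pyrone, C9-C3 drops to a single bond, C1-C4 drops to a single bond and C3-C1 rises to a double bond. In the alkyne unit, C8-C6 drops from a triple to a double bond. The product is bicyclic: a new six-membered carbon ring of C9, C3, C1, C4, C6 and C8 holds two double bonds, and the carbonyl carbon and the ring oxygen form a two-atom lactone bridge between C9 and C4, each of which keeps its hydrogen and is now a stereocentre. The geometries come from B3LYP-D3(BJ)/def2-SVP; the barriers, electronic energies in the gas phase, count from the separated molecules. 15.3 kcal/mol at B3LYP-D3(BJ)/def2-SVP, 20.9 kcal/mol at ωB97M-V/def2-TZVP: this step's barrier moves by +5.6 kcal/mol between the two. Among the 30 steps of its class computed alike the median move is +4.7 kcal/mol; between +4.1 kcal/mol and +7.1 kcal/mol lie eight of ten: this step lies inside that span. What to allow for on a next step of this class computed alike: 2.4 kcal/mol around the barrier at B3LYP-D3(BJ)/def2-SVP with the class's median added, as in eight of ten or more of these steps. On this step itself 15.3 kcal/mol with the median added gives 20.0 kcal/mol, 0.9 kcal/mol from the 20.9 kcal/mol at ωB97M-V/def2-TZVP: within that allowance; without the median added the miss is 5.6 kcal/mol; this step is itself among the 30 steps counted.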